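`C/[N+:1]([CH2-:2])=[CH:8]/[C:7](C)=O.[CH:6]#[CH:3]`

The two reactions differ in one group: C8 carries an acetyl group in the acetyl member and a 4-nitrophenyl group in the 4-nitrophenyl member. The acetyl member is drawn as `C/[N+:1]([CH2-:2])=[CH:8]/[C:7](C)=O.[CH:6]#[CH:3]>>C[N:1]1[CH2:2][CH:3]=[CH:6][C@@H:8]1[C:7](C)=O`, and the 4-nitrophenyl member as `C/[N+:1]([CH2-:2])=[CH:8]/c1ccc([N+](=O)[O-])cc1.[CH:6]#[CH:3]>>C[N:1]1[CH2:2][CH:3]=[CH:6][C@@H:8]1c1ccc([N+](=O)[O-])cc1`. In each starting molecule, C2 carries a formal negative charge, while N1 carries a formal positive charge and a double bond to C8. The partner in both reactions is ethyne, with C6 and C3 as its two carbons. Two bonds form, C8-C6 and C2-C3, the double bond N1-C8 becomes a single bond, and the triple bond C6-C3 becomes a double bond in the product. Each product holds a five-membered ring. The varied group sits directly on C8, an atom that gains a bond; C2-C3 lies at the other end of the reacting unit.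

What does this one change do to the barrier? What happens at each of the two new bonds at the transition state, and how evenly do they change? Where does each step end?

For the energies, what follows is electronic energy at ωB97M-V/def2-TZVP on geometries from B3LYP-D3(BJ)/def2-SVP in the gas phase, with each barrier counted from the separated molecules, wherever nothing else is named. In the calculation, from the acetyl member to the 4-nitrophenyl member the barrier in electronic energy above the separated molecules at ωB97M-V/def2-TZVP//B3LYP-D3(BJ)/def2-SVP in the gas phase goes down by 3.7 kcal/mol, from 5.9 kcal/mol to 2.2 kcal/mol.

Attention turns to C8-C6, the new bond on the atom that bears the varied group. Bond orders are Wiberg bond orders in the IAO basis, at B3LYP-D3(BJ)/def2-SVP. Across the pair, the two members are about the same in the C8-C6 distance and the mean share of their change in bond order that the two forming bonds have made, all at the transition state. The other new bond, C2-C3, links the methylene end C2 to the ethyne carbon C3. At this bond, C2-C3 at the transition state of the 4-nitrophenyl member, 2.36 Å, is longer than that bond at the transition state of the acetyl member, 2.29 Å. Within each member, C8-C6 at the transition state of the acetyl member, 2.52 Å, is longer than C2-C3, 2.29 Å, and C8-C6 at the transition state of the 4-nitrophenyl member, 2.50 Å, is longer than C2-C3, 2.36 Å. For the 4-nitrophenyl member the progress of the two bonds can be set side by side: C2-C3 and C8-C6 are about equally far along at the transition state of the 4-nitrophenyl member. How evenly do the bonds change across the pair? The synchronicity at the transition state of the 4-nitrophenyl member, 0.88, is larger than that at the transition state of the acetyl member, 0.81. On the path as a whole, the transition state is early in both members.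

Both steps end at a ring product, and in the calculation the reaction energy in electronic energy between the separate, relaxed molecules of the two sides at ωB97M-V/def2-TZVP//B3LYP-D3(BJ)/def2-SVP in the gas phase for the acetyl member, -72.0 kcal/mol, is higher than that for the 4-nitrophenyl member, -84.0 kcal/mol. The barriers have a second computed reading as well, in which the barrier in electronic energy above the separated molecules at B3LYP-D3(BJ)/def2-SVP in the gas phase for the 4-nitrophenyl member, 0.7 kcal/mol, is lower than that for the acetyl member, 2.9 kcal/mol. Does the C2-C3 distance at the transition state go along with the barrier in this pair?

In this pair the lower barrier in electronic energy above the separated molecules at ωB97M-V/def2-TZVP//B3LYP-D3(BJ)/def2-SVP in the gas phase goes with the longer C2-C3 distance at the transition state.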